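Drawn with its labels, the step is `COC[C:7]1=[C:10](C)[C@H:4]2[N:2]=[N:9][C@:6]1(C)[N:11]=[N:5]2>>COC[c:7]1[c:6](C)[n:9][n:2][cH:4][c:10]1C.[N:5]#[N:11]`. The bridgehead C6 carries a methyl group and the bridgehead C4 a hydrogen. The neighbour of C6, C7, carries the methoxymethyl group, and the neighbour of C4, C10, carries a methyl group. A bridge of N5 and N11 links C4 and C6 across a ring that also holds N2, N9, C7 and C10. Two bonds break as drawn, C6-N11 and N5-C4. The bridge leaves as `N#N`, and the ring remains as the aromatic `COCc1c(C)cnnc1C`.

As drawn, from left to right, this step is a retro-Diels-Alder loss of dinitrogen from the bicyclic adduct of an azine and an alkyne.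

The forecaster reasoned that the departing dinitrogen would pay back a great deal of energy. It reasoned that the remaining ring would gain a large stabilisation on becoming aromatic. The forecaster judged the bridged reactant to be a high-energy species with two weak carbon-nitrogen bonds. From these structures one would expect a low barrier. One would also expect a strongly downhill step.

How high does the saddle point stand, and in which kind of energy? For everything quantitative from here on, unless something else is named, an energy here is an electronic energy at ωB97M-V/def2-TZVP on geometries from B3LYP-D3(BJ)/def2-SVP in the gas phase and a barrier is counted from the reactant at its lowest located minimum. The calculation finds a barrier of 3.5 kcal/mol in electronic energy above the reactant at its lowest located minimum at ωB97M-V/def2-TZVP//B3LYP-D3(BJ)/def2-SVP in the gas phase. The blind forecast of 11.0 kcal/mol for the barrier in electronic energy above the reactant at its lowest located minimum at ωB97M-V/def2-TZVP//B3LYP-D3(BJ)/def2-SVP in the gas phase turned out 7.5 kcal/mol too high.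

The bare electronic value is only the start of the series of energies. With the zero-point term included, the saddle point stands at a barrier of 2.6 kcal/mol in electronic energy with zero-point energy above the reactant at its lowest located minimum at ωB97M-V/def2-TZVP//B3LYP-D3(BJ)/def2-SVP in the gas phase. Enthalpy, the next kind along, brings a barrier of 2.6 kcal/mol in enthalpy above the reactant at its lowest located minimum at ωB97M-V/def2-TZVP//B3LYP-D3(BJ)/def2-SVP in the gas phase. The step to free energy leads to a barrier of 2.3 kcal/mol in free energy (harmonic, 1 atm) above the reactant at its lowest located minimum at ωB97M-V/def2-TZVP//B3LYP-D3(BJ)/def2-SVP in the gas phase. Handling the low modes differently yields a barrier of 2.5 kcal/mol in free energy (low modes after Grimme, 1 atm) above the reactant at its lowest located minimum at ωB97M-V/def2-TZVP//B3LYP-D3(BJ)/def2-SVP in the gas phase.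

The standard state of a dissolved species fixes its concentration, whereas that of a gas fixes its pressure. The change of standard state in the harmonic treatment brings a barrier of 2.3 kcal/mol in free energy (harmonic, 1 M) above the reactant at its lowest located minimum at ωB97M-V/def2-TZVP//B3LYP-D3(BJ)/def2-SVP in the gas phase. The same change in the low-mode treatment brings a barrier of 2.5 kcal/mol in free energy (low modes after Grimme, 1 M) above the reactant at its lowest located minimum at ωB97M-V/def2-TZVP//B3LYP-D3(BJ)/def2-SVP in the gas phase.

Turning to the level of theory, one set of structures, the saddle point and the minima on both sides as optimised at B3LYP-D3(BJ)/def2-SVP, gives a barrier in electronic energy above the reactant at its lowest located minimum in the gas phase of 2.7 kcal/mol at B3LYP-D3(BJ)/def2-SVP, 2.3 kcal/mol at B3LYP-D3(BJ)/def2-TZVP, 2.9 kcal/mol at M06-2X/6-311+G(d,p), 3.8 kcal/mol at PBE0-D3(BJ)/def2-TZVP and 3.5 kcal/mol at ωB97M-V/def2-TZVP. From B3LYP-D3(BJ)/def2-SVP to B3LYP-D3(BJ)/def2-TZVP//B3LYP-D3(BJ)/def2-SVP the barrier, counted from the reactant at its lowest located minimum, moves by 0.4 kcal/mol: the two values count as about the same; both barriers are in electronic energy in the gas phase. A second comparison runs along the same lines: from B3LYP-D3(BJ)/def2-SVP to M06-2X/6-311+G(d,p)//B3LYP-D3(BJ)/def2-SVP the barrier, counted from the reactant at its lowest located minimum, moves by 0.2 kcal/mol: the two values count as about the same; both barriers are in electronic energy in the gas phase.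

What remains is where the step leads. The path closes on a -63.1 kcal/mol reaction energy in electronic energy between the minima at the two ends of the path at ωB97M-V/def2-TZVP//B3LYP-D3(BJ)/def2-SVP in the gas phase. The geometry's own level has a -62.1 kcal/mol reaction energy in electronic energy between the minima at the two ends of the path at B3LYP-D3(BJ)/def2-SVP in the gas phase. The separated products bring a -59.6 kcal/mol reaction energy in electronic energy between the separate, relaxed molecules of the two sides at ωB97M-V/def2-TZVP//B3LYP-D3(BJ)/def2-SVP in the gas phase. The blind forecast of -68.0 kcal/mol for the reaction energy in electronic energy between the separate, relaxed molecules of the two sides at ωB97M-V/def2-TZVP//B3LYP-D3(BJ)/def2-SVP in the gas phase turned out 8.4 kcal/mol too low.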